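`CC[C:3](C)=[N+:9]=[N-:8].C1CC1[C:2]#[CH:5]`

Look for the bonds C3-C5 and N8-C2 in the reaction as drawn: `CC[C:3](C)=[N+:9]=[N-:8].C1CC1[C:2]#[CH:5]>>CC[C@@:3]1(C)[N:9]=[N:8][C:2](C2CC2)=[CH:5]1`. As drawn, from left to right, this step is a 1,3-dipolar cycloaddition of a diazo compound to an alkyne. Where do you find those two bonds? On the right only, so C3-C5 forms and N8-C2 forms, and these are the two new bonds of the step. And what is lost? Nothing breaks outright: every pair of atoms joined on the left stays joined on the right. What changes is the order of bonds already there. C3-N9 is a double bond on the left and drops to a single bond. C5-C2 is a triple bond on the left and drops to a double bond. N9-N8 is drawn as a double bond on both sides.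

Now take the partners one at a time. The diazo compound is `CC[C:3](C)=[N+:9]=[N-:8]`. Its carbon C3 carries a methyl group and an ethyl group and is double-bonded to N9, which bears the formal positive charge; the end nitrogen N8 bears the formal negative charge. The alkyne is `[CH:5]#[C:2]C1CC1`. Its triple bond lies at the end of the molecule: C5 carries one hydrogen, and C2 carries a cyclopropyl group, a ring of three carbons. What sits on the two nitrogens? No group at all, on either side of the arrow.

Where do these groups end up? The product is `CC[C@:3]1(C)[CH:5]=[C:2](C2CC2)[N:8]=[N:9]1`, a five-membered ring of three carbons and two nitrogens, and it carries no formal charges. Walk round it: C3 is joined to N9, N9 to N8, N8 to C2, C2 to C5, and C5 to C3. C3 now holds four different partners, the methyl group, the ethyl group, N9 and C5, and the drawing gives that centre a defined configuration. C2 keeps its cyclopropyl group and C5 its hydrogen.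

And what stands at the top of the path? At the saddle point the reacting atoms C3, N9, N8, C2 and C5 form a ring of five atoms. Two questions remain for the calculation: how far have C3-C5 and N8-C2 come at that saddle point, and where does this step stand among its like?

Energies are electronic, at B3LYP-D3(BJ)/def2-SVP in the gas phase, counted from the complex of the two partners; how far a bond has come means the share made of its change in Wiberg bond order between the path's two ends. 15.6 kcal/mol up to the saddle point, -49.7 kcal/mol from end to end of the path. At the saddle point C3-C5 measures 2.24 Å (bond order 0.28) and N8-C2 measures 2.40 Å (bond order 0.21). 24%: so far, on the mean, the two forming bonds have come at the saddle point; over 233 steps of the class, computed alike, the median is 27%, and the middle eight tenths run from 23% to 30%: this step lies at the lower edge of that span, within a point of its end. Up to a reaction energy of -44.0 kcal/mol, their median, these steps make up the more downhill half, with saddle points at a median of 25%; the other half at 28%: in this class the bonds have come less far at the saddle points of the more downhill steps; this step is of the more downhill half. Three classes, computed alike and ordered by their median reaction energies, each with that median and, behind it, the median of how far the bonds have come at its saddle points: this step's class, 233 steps: -44.0 kcal/mol, 27%; a propargyl Claisen-type [3,3]-sigmatropic rearrangement to an allene, 120 steps: -24.9 kcal/mol, 38%; a loss of dihydrogen from a five-membered ring (a 1,4-elimination across the ring), 128 steps: +10.1 kcal/mol, 47%. Eight of ten or more of the steps of this step's class keep within 4 points of its median; allow for as much on a next step of the class; less far the more downhill that next step is.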